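`c1c(c2nc([c:5](n2cc1)[O-:7])C)CCc1ccccc1.[CH3:8][Cl:9]`

A: The bonds to make and break are O7-C8 and C8-Cl9, in `c1c(c2nc([c:5](n2cc1)[O-:7])C)CCc1ccccc1.[CH3:8][Cl:9]>>Cc1[c:5]([O:7][CH3:8])n2cccc(CCc3ccccc3)c2n1.[Cl-:9]`. O7-C8 forms and C8-Cl9 breaks. In the substrate O7 is bonded to C5 and bears the formal negative charge; in the chloromethane C8 is bonded to Cl9 and three hydrogens. In the products that charge stands on Cl9.
B: Name the step.
A: The step is an SN2 attack on an alkyl halide by an aryloxide.
B: Now the energy questions. How high is the saddle point, in which kind of energy, and counted from where? Does one saddle point carry one number?
A: Throughout, barriers count from the isolated molecules, in gas-phase electronic energy, except where stated. The coordinates and energies were taken from OrbMol v2, a neural network potential.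
B: What does the bare electronic energy say about the saddle point?
A: The saddle point of this step has a barrier that comes to 3.9 kcal/mol in electronic energy above the isolated molecules. The path started from one initial conformer.
B: Which kind of energy comes next?
A: Free energy, with low modes after Grimme. That treatment models each vibration as lying between an oscillator and a free rotor, and the softer the vibration, the closer to the rotor.
B: Where does that place the saddle point?
A: Here the saddle point has a barrier that comes to 16.5 kcal/mol in free energy (298 K and 1 atm, Grimme's treatment of low modes) above the separated molecules.
B: And the shift between the two kinds?
A: The barrier from the isolated molecules climbs by 12.6 kcal/mol once free energy replaces electronic energy.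
B: Two molecules meet here, so a second zero exists: the minimum that the two form. What does the count from that minimum give?
A: The same saddle point has a barrier that comes to 15.2 kcal/mol in electronic energy above the two partners' complex.
B: How far apart do the two zeros lie?
A: The electronic barrier is 11.3 kcal/mol higher from the complex of the two partners than from the separated molecules.
B: And the free-energy figure from that minimum?
A: The saddle point has a barrier that comes to 17.3 kcal/mol in free energy above the complex of the two partners. The potential imitates ωB97M-V in def2-TZVPD.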